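`[CH2:8]=[O+:4][O-:3].COC(=O)[C:1](F)=[CH2:2]`

The new bonds are C8-C2 and O3-C1, and the double bonds C8-O4 and C2-C1 each drop to a single bond: `[CH2:8]=[O+:4][O-:3].COC(=O)[C:1](F)=[CH2:2]>>COC(=O)[C@@:1]1(F)[O:3][O:4][CH2:8][CH2:2]1`. As drawn, from left to right, this step is a 1,3-dipolar cycloaddition of a carbonyl oxide to an alkene. The left side holds two molecules. The carbonyl oxide is an open chain of three heavy atoms: the methylene carbon C8, the middle oxygen O4 with a formal positive charge, and the terminal oxygen O3 with a formal negative charge. The alkene is a methyl ester with two unlike ends. C2 is a methylene end with two hydrogens, whereas C1 carries a fluorine atom and the methoxycarbonyl group. The right side holds one molecule, a saturated ring of five atoms that runs C1, O3, O4, C8, C2 and back to C1. Its two oxygens stand side by side, and its two methylene carbons, C8 and C2, do likewise. The negatively charged end of the carbonyl oxide has become bonded to the substituted alkene carbon, and the methylene end of the carbonyl oxide to the methylene end of the alkene. C1 now has four different substituents and is a stereocentre, drawn in one configuration. The product carries no formal charge.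

One set of geometries, optimised at B3LYP-D3(BJ)/def2-SVP, serves both levels; the energies are electronic, in the gas phase; a reaction energy is the difference between the separate, relaxed molecules of the two sides. This step's reaction energy reads -71.4 kcal/mol at B3LYP-D3(BJ)/def2-SVP and -75.7 kcal/mol at ωB97M-V/def2-TZVP; that is a shift of -4.3 kcal/mol. For this class (241 counted steps), shifts run from -5.1 kcal/mol to -3.0 kcal/mol in eight cases of ten, with a median of -4.2 kcal/mol; among those counted, this step lies inside that span. With a further step of this class in hand, the reaction energy at ωB97M-V/def2-TZVP is estimated as the one at B3LYP-D3(BJ)/def2-SVP less 4.2 kcal/mol, give or take 1.2 kcal/mol, as far as that span reaches from the median; the margin tells how well the one level can stand in for the other in this class, not how accurate either is. For this step the rule yields -71.4 kcal/mol less 4.2 kcal/mol, that is -75.6 kcal/mol; the calculation at ωB97M-V/def2-TZVP has -75.7 kcal/mol, 0.1 kcal/mol away, inside the margin.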